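Two drawings lie side by side. The chloro member is `Cl[C:5]#[N+:4][O-:1].CC(C)N(C)[C:6]#[N:9]>>CC(C)N(C)[c:6]1[o:1][n:4][c:5](Cl)[n:9]1`; the hydrogen member is `[CH:5]#[N+:4][O-:1].CC(C)N(C)[C:6]#[N:9]>>CC(C)N(C)[c:6]1[o:1][n:4][cH:5][n:9]1`. What differs between them? One group, the one on C5, which is chlorine in one drawing and hydrogen in the other. Everything else is shared, including the partner `CC(C)N(C)[C:6]#[N:9]`, whose C6 carries an amino nitrogen with a methyl and an isopropyl group.

Where does C5 stand relative to the reacting atoms? In the chain of O1, N4 and C5, N4 carries a formal positive charge and O1 a formal negative charge, and C5 is the end opposite O1. C5 is joined to N4 by a triple bond, and C6 is joined to N9 by another. Two new bonds form, C5-N9 and O1-C6, and with them a five-membered ring closes. The group that was changed sits directly on an atom that gains a bond.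

What does the exchange on C5 do to the barrier? What follows is electronic energy at ωB97M-V/def2-TZVP on geometries from B3LYP-D3(BJ)/def2-SVP in the gas phase wherever nothing else is named, with each barrier counted from the separated molecules. Across the pair, from the hydrogen member to the chloro member the barrier in electronic energy above the separated molecules at ωB97M-V/def2-TZVP//B3LYP-D3(BJ)/def2-SVP in the gas phase goes down by 5.4 kcal/mol, from 14.8 kcal/mol to 9.4 kcal/mol.

What do the two saddle points look like? By bond order is meant the Wiberg bond order in the IAO basis, at B3LYP-D3(BJ)/def2-SVP. The group was changed on C5, and the bond to ask about is the one that C5 itself makes. How long is C5-N9 in each member? C5-N9 at the transition state of the hydrogen member, 1.99 Å, is shorter than that bond at the transition state of the chloro member, 2.04 Å.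

Then the bond on the opposite side of the ring, between O1 and C6, neither of which carries the changed group. How do the two members compare there, and how evenly do their new bonds grow? The hydrogen member has lengths of 1.99 Å for C5-N9 and 2.52 Å for O1-C6 at the transition state of the hydrogen member, and the chloro member has lengths of 2.04 Å for C5-N9 and 2.51 Å for O1-C6 at the transition state of the chloro member. In the calculation, the two members are about the same in the O1-C6 distance, the mean share of their change in bond order that the two forming bonds have made and the synchronicity, all at the transition state. As for the place along the path, the transition state is early in both members.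

Where does each step end? The ring closes to `CC(C)N(C)c1nc(Cl)no1` in the chloro member and to `CC(C)N(C)c1ncno1` in the hydrogen member. For these two products, the reaction energy in electronic energy between the separate, relaxed molecules of the two sides at ωB97M-V/def2-TZVP//B3LYP-D3(BJ)/def2-SVP in the gas phase for the hydrogen member, -66.9 kcal/mol, is higher than that for the chloro member, -77.9 kcal/mol.

One question remains: what does the method of the geometries give for the same pair of barriers? Computed that way, the barrier in electronic energy above the separated molecules at B3LYP-D3(BJ)/def2-SVP in the gas phase for the chloro member, 5.2 kcal/mol, is lower than that for the hydrogen member, 10.4 kcal/mol.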